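A para-chlorophenyl group sits on one carbon of the cyclobutene ring in the step under discussion, `Clc1ccc([C@@H:9]2[CH:3]=[CH:4][CH2:7]2)cc1>>Clc1ccc(/[CH:9]=[CH:3]\[CH:4]=[CH2:7])cc1`. The ring as drawn holds four carbon atoms. The carbon bearing the aryl group is C9, a saturated centre that also bears one hydrogen and is a stereocentre in the reactant. Its ring neighbours are C3 and C7. C3 is an alkene carbon, joined by the drawn double bond to C4, and C7 is a methylene group that links C4 back to C9. The chlorine stands para to C9 on the benzene ring. Apart from their hydrogens, C3, C4 and C7 carry nothing but their ring bonds.

The product, `[CH2:7]=[CH:4]/[CH:3]=[CH:9]\c1ccc(Cl)cc1`, keeps the benzene ring and has no other ring. Reading the two sides against each other gives the bond changes. C9-C7 breaks, and that is the one connection between carbon atoms lost; no new connection appears, and no hydrogen changes place. C9-C3 rises to a double bond. C4-C7 rises to a double bond. C3-C4 drops to a single bond. The open chain thus runs from the aryl group through C9, C3 and C4 to a terminal methylene at C7, with C3-C4 between the two double bonds of the diene. The benzene ring stands on C9 and is conjugated with the diene as drawn. Across C9-C3 the product is drawn cis, with the aryl group and C4 on one side of the double bond. C9, a stereocentre in the reactant, is an alkene carbon in the product. These drawings fix the two ends of the step and the bonds that differ between them; they say nothing of the energy needed to pass from one end to the other.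

No structure was relaxed in a solvent: each number there rests on single points at the gas-phase geometries and is set against the gas phase; energies are electronic, at B3LYP-D3(BJ)/def2-SVP, the barrier counted from the minimum at the reactant end of the path; 0.5 kcal/mol or less counts as about the same. The calculation finds a barrier of 35.5 kcal/mol in the gas phase for this step. In the conductor-like model acetonitrile lowers the barrier by 0.3 kcal/mol and toluene lowers it by 0.2 kcal/mol: both count as about the same as in the gas phase. In SMD acetonitrile raises the barrier by 0.2 kcal/mol and toluene raises it by 0.5 kcal/mol: both count as about the same as in the gas phase. Between the conductor-like model and SMD the barrier differs most for toluene: by 0.7 kcal/mol, SMD's being the higher. Charges are IAO charges. The labelled atoms are C9, which bears the aryl group, the alkene carbons C3 and C4, and the methylene carbon C7 of the reactant as drawn; at them C9-C7 breaks, C9-C3 and C4-C7 rise to double bonds, and C3-C4 drops to a single bond. The labelled atoms bear about as much charge, whatever its sign, at the transition state as at the reactant end of the path. Take 100 steps computed alike whose labelled atoms bear about as much charge, signs aside, at the transition state: acetonitrile in the conductor-like model lowers the barrier in 48 of them, leaves it about the same in 35 and raises it in 17; this step is among the 35 with about the same barrier; in SMD acetonitrile leaves this step's barrier about the same.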